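`COC(=O)[C:5]#[N+:7][S-:9].c1coc([C:2]2=[CH:4]CCC2)c1`

Notes for later, read straight off the drawing. One partner is a short chain: the methyl ester group sits on C5, C5 is joined to N7 by a triple bond, and S9 is bonded to N7 as the terminal atom. N7 carries the formal plus charge and S9 the formal minus charge. The other partner is a cyclopentene with a furan ring as its substituent. C2 and C4 are the two alkene carbons: the furan ring sits on C2, and C4 carries one hydrogen. Each of the two also has a ring methylene group next to it.

Written as a reaction: `COC(=O)[C:5]#[N+:7][S-:9].c1coc([C:2]2=[CH:4]CCC2)c1>>COC(=O)[C:5]1=[N:7][S:9][C@@H:4]2CCC[C@:2]12c1ccco1`

As drawn, from left to right, this step is a 1,3-dipolar cycloaddition of a nitrile sulfide to an alkene.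

Comparing the two sides, C5 ends up bonded to C2 and S9 ends up bonded to C4. C5-C2 is a new bond, and S9-C4 is a new bond. C2-C4 drops to a single bond. C5-N7 is drawn triple on the left and double on the right. Two bonds form, and none is drawn as breaking. The ester group stays on C5, the furan ring stays on C2, and C4 keeps its hydrogen. C2 ends up with four carbon neighbours. The product as drawn, `COC(=O)C1=NS[C@@H]2CCC[C@]12c1ccco1`, has two fused five-membered rings, with the furan ring and the ester group as substituents. Its two ring-fusion carbons are drawn as stereocentres.

Before following the path, the conventions. What follows is electronic energy at B3LYP-D3(BJ)/def2-SVP in the gas phase wherever nothing else is named, with each barrier counted from the complex of the two partners. The bond orders are of Wiberg's kind, in the IAO basis.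

How far apart are C5 and C2, and S9 and C4, at a point on the climb? At 25% of the stretch of the path in which the bonds change the electronic energy at B3LYP-D3(BJ)/def2-SVP in the gas phase is 13.5 kcal/mol above the complex of the two partners, with C5-C2 at 2.38 Å (bond order 0.17), S9-C4 at 2.74 Å (0.20).

Where does the transition state lie? The transition state lies at 35% of the stretch of the path in which the bonds change. Judged by how far the bond changes have come, the transition state is early. Along the path the bonds change in one stage.

How high does it stand? Computed, the climb comes out as a 14.3 kcal/mol barrier in electronic energy above the complex of the two partners at B3LYP-D3(BJ)/def2-SVP in the gas phase. Beside it stands a 14.8 kcal/mol barrier in electronic energy above the complex of the two partners at ωB97M-V/def2-TZVP//B3LYP-D3(BJ)/def2-SVP in the gas phase.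

What do C5-C2 and S9-C4 look like on the far side of the barrier? At 75% of the stretch of the path in which the bonds change the electronic energy at B3LYP-D3(BJ)/def2-SVP in the gas phase is 5.2 kcal/mol below the complex of the two partners, with C5-C2 at 1.73 Å (bond order 0.80), S9-C4 at 2.35 Å (0.76). The point at 75% of that stretch is not the path's end: its energy stands 28.2 kcal/mol above the minimum at the product end of the path. For the whole step, the calculation gives a reaction energy of -33.4 kcal/mol in electronic energy between the minima at the two ends of the path at B3LYP-D3(BJ)/def2-SVP in the gas phase. This step's reaction energy is better taken from ωB97M-V/def2-TZVP, which on the same geometries gives -46.5 kcal/mol.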